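What does this step do to its two molecules, atom by atom?

Begin with the groups at the reacting atoms. One molecule is `[CH2-:6][N+:4]#[C:2]c1ccc(C#N)cc1`: C2 carries a benzene ring with a cyano group para to it, a triple bond joins C2 to the positively charged N4, and the other neighbour of N4 is the negatively charged methylene end, C6. Its partner is the ketone `CC[C:5](=[O:3])C(F)(F)F`: the carbonyl carbon C5 carries an ethyl group and a trifluoromethyl group and is double-bonded to O3.

The step as drawn is `N#Cc1ccc([C:2]#[N+:4][CH2-:6])cc1.CC[C:5](C(F)(F)F)=[O:3]>>CC[C@:5]1(C(F)(F)F)[C:2](c2ccc(C#N)cc2)=[N:4][CH2:6][O:3]1`.

The step drawn here, read from left to right, is a 1,3-dipolar cycloaddition of a nitrile ylide to a carbonyl group.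

The product is `CC[C@@:5]1(C(F)(F)F)[O:3][CH2:6][N:4]=[C:2]1c1ccc(C#N)cc1`, a molecule with no formal charges and a new five-membered ring made of C5, C2, N4, C6 and O3. Two bonds form. C2-C5 joins the carbon that bears the benzene ring to the carbonyl carbon, and C6-O3 joins the methylene end to the carbonyl oxygen. No bond breaks outright. C5-O3 drops to a single bond, and the triple bond at N4 is drawn as a double bond in the new ring, where N4 is an imine nitrogen. C6 keeps its two hydrogens and stands between N4 and O3. C5 now holds four different groups, namely ethyl, trifluoromethyl, O3 and C2, and the product is drawn with one configuration at that centre.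

The geometries come from B3LYP-D3(BJ)/def2-SVP and stay the same at both levels; the comparison is of electronic energies in the gas phase; by reaction energy is meant the difference between the separate, relaxed molecules of the two sides.

The reaction energy of this step is -49.7 kcal/mol at B3LYP/def2-SVP, -59.7 kcal/mol at B3LYP-D3(BJ)/def2-SVP; the shift is -10.0 kcal/mol.

Over 66 counted steps of this class, the same change of level shifts the reaction energy by -7.1 kcal/mol in the median, by -8.9 kcal/mol to -5.2 kcal/mol in eight of ten; this step is not among those counted; it lies under that span.

As to a further step of the class, the class's rule gives that step's reaction energy at B3LYP-D3(BJ)/def2-SVP as the one at B3LYP/def2-SVP less 7.1 kcal/mol, give or take 1.9 kcal/mol, as far as that span reaches from the median; it is the shift's spread that the margin measures: how near either level comes to the true value is another matter.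

Applied to this step, the rule turns -49.7 kcal/mol into -56.8 kcal/mol (less 7.1 kcal/mol); at B3LYP-D3(BJ)/def2-SVP the calculation gives -59.7 kcal/mol; the two values lie 2.9 kcal/mol apart, outside the margin; the rule aside, 10.0 kcal/mol separates the value at B3LYP/def2-SVP from the value at B3LYP-D3(BJ)/def2-SVP.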